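The bonds first. In `COC(=O)[C:1]1=[C:8](c2c(F)c(F)c(F)c(F)c2F)[C@H:6]2O[C@@H:9]1[CH:7]=[CH:2]2>>COC(=O)[C:1]#[C:8]c1c(F)c(F)c(F)c(F)c1F.o1[cH:6][cH:2][cH:7][cH:9]1`, C6-C8 and C9-C1 have to break, and no bond has to be made between atoms that start apart. Now I read the rest of the drawing. C1 carries the ester group. C8 carries the pentafluorophenyl ring. C1 and C8 share a double bond on the left, and on the right that pair is a triple bond. C6 and C9 are both bonded to the oxygen, which bridges them. C6-C2 rises to a double bond. C7-C9 rises to a double bond. C2-C7 drops to a single bond. The oxygen, C6, C2, C7 and C9 remain as a ring of five atoms. The C1-C8 pair leaves with its two substituents.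

As drawn, from left to right, this step is a retro-Diels-Alder loss of an alkyne from a 7-oxanorbornadiene to a furan.

Now I fix the geometry. The saddle point and the minima on both sides were optimised at B3LYP-D3(BJ)/def2-SVP in the gas phase. Every other level here is a single point on those geometries. Three questions are open. What does each other level do to the barrier? How high is the barrier at each level? And where do the two sides stand at each level?

I need a convention before any energy. The level is B3LYP-D3(BJ)/def2-SVP in the gas phase and the energies are given in electronic energy, unless something else is named; a barrier is counted from the reactant at its lowest located minimum.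

The shifts come first. Two of the other levels share one basis set, and the other two share another. I take them one basis set at a time. I begin with the level that shares its functional name with the geometry's own. Set against B3LYP-D3(BJ)/def2-SVP, B3LYP/6-31G(d)//B3LYP-D3(BJ)/def2-SVP moves the barrier, counted from the reactant at its lowest located minimum, by 0.1 kcal/mol, which counts as about the same, both in electronic energy in the gas phase (this shift includes the effect of dropping the dispersion correction). Now I change the functional and keep that basis set. Set against B3LYP-D3(BJ)/def2-SVP, M06-2X/6-31G(d)//B3LYP-D3(BJ)/def2-SVP raises the barrier, counted from the reactant at its lowest located minimum, by 5.0 kcal/mol, both in electronic energy in the gas phase. Next I move to the other basis set. Set against B3LYP-D3(BJ)/def2-SVP, PBE0-D3(BJ)/def2-TZVP//B3LYP-D3(BJ)/def2-SVP raises the barrier, counted from the reactant at its lowest located minimum, by 4.5 kcal/mol, both in electronic energy in the gas phase. One level remains. Set against B3LYP-D3(BJ)/def2-SVP, ωB97M-V/def2-TZVP//B3LYP-D3(BJ)/def2-SVP raises the barrier, counted from the reactant at its lowest located minimum, by 7.0 kcal/mol, both in electronic energy in the gas phase.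

Now the barriers themselves, in the same order, with the geometry's own level at the head. For the breaking of C6-C8 and C9-C1, the calculation has a barrier in electronic energy above the reactant at its lowest located minimum at B3LYP-D3(BJ)/def2-SVP in the gas phase that comes to 35.4 kcal/mol. Next in line stands a barrier in electronic energy above the reactant at its lowest located minimum at B3LYP/6-31G(d)//B3LYP-D3(BJ)/def2-SVP in the gas phase that comes to 35.5 kcal/mol. With the functional changed, I read a barrier in electronic energy above the reactant at its lowest located minimum at M06-2X/6-31G(d)//B3LYP-D3(BJ)/def2-SVP in the gas phase that comes to 40.4 kcal/mol. On the other basis set comes a barrier in electronic energy above the reactant at its lowest located minimum at PBE0-D3(BJ)/def2-TZVP//B3LYP-D3(BJ)/def2-SVP in the gas phase that comes to 39.8 kcal/mol. The remaining level has a barrier in electronic energy above the reactant at its lowest located minimum at ωB97M-V/def2-TZVP//B3LYP-D3(BJ)/def2-SVP in the gas phase that comes to 42.4 kcal/mol.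

That leaves the two sides of the reaction, the bicyclic reactant against the alkyne and the furan. The geometry's own level yields a 19.6 kcal/mol reaction energy in electronic energy between the separate, relaxed molecules of the two sides at B3LYP-D3(BJ)/def2-SVP in the gas phase. Next I note an 11.6 kcal/mol reaction energy in electronic energy between the separate, relaxed molecules of the two sides at B3LYP/6-31G(d)//B3LYP-D3(BJ)/def2-SVP in the gas phase. Then comes a 23.6 kcal/mol reaction energy in electronic energy between the separate, relaxed molecules of the two sides at M06-2X/6-31G(d)//B3LYP-D3(BJ)/def2-SVP in the gas phase. On the other basis set I find a 23.1 kcal/mol reaction energy in electronic energy between the separate, relaxed molecules of the two sides at PBE0-D3(BJ)/def2-TZVP//B3LYP-D3(BJ)/def2-SVP in the gas phase. I close the list with a 22.0 kcal/mol reaction energy in electronic energy between the separate, relaxed molecules of the two sides at ωB97M-V/def2-TZVP//B3LYP-D3(BJ)/def2-SVP in the gas phase.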